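`CCC[N+:6]([BH-:7](C)C)=[CH2:9]`

Boron B7 carries two methyl groups and the hydrogen H7, and it is bonded to N6. N6 also carries a propyl group and is joined by a double bond to the methylene carbon C9. As drawn, B7 bears a formal negative charge and N6 a formal positive charge. B7 and C9 are both bonded to N6, so H7 has to pass between two neighbours of the same atom. The reaction as drawn is `CCC[N+:6]([BH-:7](C)C)=[CH2:9]>>CCC[N:6]([B:7](C)C)[CH3:9]`. Across the arrow, H7-C9 forms, B7-H7 breaks and C9-N6 drops to a single bond. In the product C9 is a methyl group on N6, and neither B7 nor N6 bears a formal charge. The propyl group and the two methyl groups on B7 are drawn alike on both sides.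

The step drawn here, read from left to right, is a hydride shift from boron to carbon in the Lewis adduct of a borane and an imine. The step starts from the Lewis adduct of the borane and the imine, and the B-N bond stays; the saddle point and the path are computed here for that adduct alone, in the gas phase.

The saddle point and the minima on both sides were optimised at B3LYP-D3(BJ)/def2-SVP in the gas phase, and each further level named here is a single point on those structures. How high is the barrier to this passage of H7 at each level? How far does the number differ from one level to another? And what is the reaction energy at each of them?

Energies are given in electronic energy at B3LYP-D3(BJ)/def2-SVP in the gas phase and a barrier is counted from the reactant at its lowest located minimum, unless something else is named. For the first of the further levels, with B3LYP-D3(BJ)/def2-SVP as the reference, B3LYP/6-31G(d)//B3LYP-D3(BJ)/def2-SVP moves the barrier, counted from the reactant at its lowest located minimum, by no more than 0.4 kcal/mol, in electronic energy in the gas phase: the two values count as about the same. Staying with that basis set, with B3LYP-D3(BJ)/def2-SVP as the reference, M06-2X/6-31G(d)//B3LYP-D3(BJ)/def2-SVP moves the barrier, counted from the reactant at its lowest located minimum, by no more than 0.3 kcal/mol, in electronic energy in the gas phase: the two values count as about the same. For a third level, with B3LYP-D3(BJ)/def2-SVP as the reference, PBE0-D3(BJ)/def2-TZVP//B3LYP-D3(BJ)/def2-SVP gives a barrier, counted from the reactant at its lowest located minimum, that is 1.5 kcal/mol lower, in electronic energy in the gas phase. For the fourth, from B3LYP-D3(BJ)/def2-SVP to ωB97X-D/def2-SVP//B3LYP-D3(BJ)/def2-SVP the barrier, counted from the reactant at its lowest located minimum, moves by 0.0 kcal/mol: the two values count as about the same; both barriers are in electronic energy in the gas phase.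

For the passage of H7 from B7 to C9, with the saddle point and the minima on both sides kept as optimised at B3LYP-D3(BJ)/def2-SVP, the barrier in electronic energy above the reactant at its lowest located minimum in the gas phase comes to 28.1 kcal/mol at B3LYP-D3(BJ)/def2-SVP, 27.7 kcal/mol at B3LYP/6-31G(d), 28.4 kcal/mol at M06-2X/6-31G(d), 26.6 kcal/mol at PBE0-D3(BJ)/def2-TZVP and 28.1 kcal/mol at ωB97X-D/def2-SVP.

Now the reaction energies, with the levels in the same order. The step from `C=[N+](CCC)[BH-](C)C` to `CCCN(C)B(C)C` carries a reaction energy of -34.9 kcal/mol at B3LYP-D3(BJ)/def2-SVP in the gas phase, in electronic energy, between the reactant and the product, each at its lowest located minimum. The first single point yields a reaction energy of -34.3 kcal/mol at B3LYP/6-31G(d)//B3LYP-D3(BJ)/def2-SVP in the gas phase, in electronic energy, between the reactant and the product, each at its lowest located minimum. The next, on the same basis set, yields a reaction energy of -35.1 kcal/mol at M06-2X/6-31G(d)//B3LYP-D3(BJ)/def2-SVP in the gas phase, in electronic energy, between the reactant and the product, each at its lowest located minimum. The third comes to a reaction energy of -34.8 kcal/mol at PBE0-D3(BJ)/def2-TZVP//B3LYP-D3(BJ)/def2-SVP in the gas phase, in electronic energy, between the reactant and the product, each at its lowest located minimum. The fourth comes to a reaction energy of -37.4 kcal/mol at ωB97X-D/def2-SVP//B3LYP-D3(BJ)/def2-SVP in the gas phase, in electronic energy, between the reactant and the product, each at its lowest located minimum.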